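The forecaster thought at once of a ring closure in which a three-atom unit adds across an alkene. I start from the same drawings. Partner A is `[CH2-:7]/[N+:1](C)=[CH:9]\C#N`, which bears N1, C7 and C9, and partner B is `[CH2:4]=[CH:6]C(F)(F)C(F)(F)F`, which bears C4 and C6. In the drawn structures N1 sits between C7 and C9. C7 is a methylene end with the formal negative charge. C9 carries the cyano group. On the alkene, C6 carries the pentafluoroethyl group and C4 is the terminal methylene carbon. C9-C4 forms. C7-C6 forms. The product is a five-membered ring that contains the nitrogen.

Now the reasoning toward the barrier. The forecaster judged the ylide to be a strong and electron-rich partner. It reasoned that the cyano group would pull density out of it and take away some reactivity. The forecaster thought that the alkene would be made electron-poor only by induction. It concluded that the pairing should be moderately matched, and it expected a barrier somewhat above those of strongly activated alkenes.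

Then the lengths. The forecaster reasoned that C7 would be the more nucleophilic end, but that it would have to reach a substituted and shielded carbon. It thought that C9 would meet an open terminal carbon. The forecaster expected C9-C4 to be the shorter bond at the saddle point and C7-C6 the longer one.

Then the position. The forecaster argued that trading two pi bonds for two sigma bonds should release energy. It expected an early transition state with both new bonds still long.

I turn to the geometry of the endo saddle point. For the bond at the cyano-bearing carbon, the optimised structure has C9-C4 measuring 2.42 Å at the transition state. The forecast of 2.20 Å for C9-C4 was 0.22 Å too short. The other contact is next, and I find C7-C6 measuring 2.41 Å. On this second distance, the forecast of 2.40 Å for C7-C6 was 0.01 Å too short, which counts as a hit.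

How do the two compare? C9-C4 at the transition state, 2.42 Å, and C7-C6, 2.41 Å, are about the same. At the far end I note C9-C4 measuring 1.55 Å at the product end of the path and C7-C6 measuring 1.57 Å.

How far has the bonding come? A convention is needed: by bond order is meant the Wiberg bond order in the IAO basis, by charge the IAO charge, at B3LYP-D3(BJ)/def2-SVP. The saddle point shows a bond order of 0.27 for C9-C4 at the transition state and a bond order of 0.26 for C7-C6. As a share of the whole change, the two forming bonds have made 25% of their change in bond order on average. Regarding the place of the saddle point on the path, the blind forecast that the transition state would be early holds: the transition state is early.

Charge flow next. Partner A has given up 0.14 e of charge at the transition state.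

Now energies. I fix the convention: energies are given in enthalpy at ωB97M-V/def2-TZVP//B3LYP-D3(BJ)/def2-SVP in the gas phase, unless something else is named, and a barrier is counted from the complex of the two partners. The ring closure comes with a reaction energy of -52.7 kcal/mol in enthalpy between the minima at the two ends of the path at ωB97M-V/def2-TZVP//B3LYP-D3(BJ)/def2-SVP in the gas phase. The climb is what remains. The calculation finds a 4.2 kcal/mol barrier in enthalpy above the complex of the two partners at ωB97M-V/def2-TZVP//B3LYP-D3(BJ)/def2-SVP in the gas phase. For that height, the blind forecast of 9.0 kcal/mol for the barrier in enthalpy above the complex of the two partners at ωB97M-V/def2-TZVP//B3LYP-D3(BJ)/def2-SVP in the gas phase was 4.8 kcal/mol too high.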